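Question: how does the cis-diethynyl aziridine `C#C[C@@H]1N[C@@H]1C#C` turn into the seven-membered ring `C1=CC=C=CNC=1`, and where on the way does the energy peak?

Start with what the drawing shows, using the labelled form `N1[C@H:4]([C:3]#[CH:7])[C@@H:2]1[C:8]#[CH:6]`. C2 and C4 are the two carbon atoms of a three-membered ring whose remaining member is the nitrogen. Each of them carries an ethynyl group. C4 is bonded to C3, which is triply bonded to the terminal carbon C7. C2 is bonded to C8, which is triply bonded to the terminal carbon C6. The six atoms C7, C3, C4, C2, C8 and C6 therefore make one unbroken chain, and they are the ring of six atoms at the transition state. In the product `N1[CH:4]=[C:3]=[CH:7][CH:6]=[C:8]=[CH:2]1` the ends of that chain are joined. C6-C7 forms. C2-C4 breaks. C3-C7 drops to a double bond, and so does C6-C8. C4-C3 rises to a double bond, and so does C8-C2. The result is a seven-membered ring holding the nitrogen and two cumulated pairs of double bonds.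

What would one expect from these structures alone? The forecaster reasoned that six electrons would reorganise over the chain through a single transition state, so the path should run in one stage. It reasoned that opening the small ring should pay for the change, but that the product ring with its two bent cumulated units should take back much of the gain. The forecaster concluded that the transition state should lie midway between the two ends. On the sequence, the forecaster thought that the weak ring bond would stretch before the terminal carbons could join, since these should start too distant to bond until the ring has opened. For the height, the forecaster argued that bending the alkynes should add cost, while the weak ring bond should take some away.

Two conventions come before the numbers. For the energies, barriers are counted from the minimum at the reactant end of the path; unless something else is named they are given in electronic energy, in the gas phase, at B3LYP-D3(BJ)/def2-SVP. For the bonds, by bond order is meant the Wiberg bond order in the IAO basis, by charge the IAO charge.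

Now walk the path from the reactant end, watching the gap between the terminal carbons and the ring bond. The calculation gives this starting picture: at 5% of the stretch of the path in which the bonds change the electronic energy at B3LYP-D3(BJ)/def2-SVP in the gas phase is 16.4 kcal/mol above the minimum at the reactant end of the path, with C6-C7 at 2.59 Å (bond order 0.05), C2-C4 at 1.56 Å (0.84). The next thing to ask is where the energy peaks. According to the calculation, the transition state lies at 47% of the stretch of the path in which the bonds change. The climb to it comes out as a barrier of 28.4 kcal/mol in electronic energy above the minimum at the reactant end of the path at B3LYP-D3(BJ)/def2-SVP in the gas phase. On the same geometries the calculation also gives a barrier of 33.5 kcal/mol in electronic energy above the minimum at the reactant end of the path at ωB97M-V/def2-TZVP//B3LYP-D3(BJ)/def2-SVP in the gas phase. On the height, the blind forecast of 24.0 kcal/mol for the barrier in electronic energy above the minimum at the reactant end of the path at B3LYP-D3(BJ)/def2-SVP in the gas phase came out 4.4 kcal/mol too low. On the location, the blind forecast that the transition state would be central does not hold: judged by how far the bond changes have come, the transition state is early.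

Beyond the top, look again at the same two bonds. The calculation finds that at 76% of the stretch of the path in which the bonds change the electronic energy at B3LYP-D3(BJ)/def2-SVP in the gas phase is 18.7 kcal/mol above the minimum at the reactant end of the path, with C6-C7 at 1.66 Å (bond order 0.85), C2-C4 at 1.89 Å (0.29). How far along does each bond pass the midpoint of its own change? In the calculation C6-C7 reaches half of its change at 53% of the stretch of the path in which the bonds change, and C2-C4 reaches half of its change at 58% of that stretch. On the sequence, the blind forecast that C2-C4 would change before C6-C7 along the path stays open: the calculation does not settle it. On the course of the path as a whole, the forecast that the path would run in one stage holds: the path has a single stage.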